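`C[C:3](=O)[OH:8].C[CH:1]=[CH2:7]`

Four atoms make the ring at the saddle point: C3, C7, C1 and O8. I start there and walk round it. C3 is the carbonyl carbon of `C[C:3](=O)[OH:8]`, and it carries the hydroxyl oxygen O8. C7 is the methylene end of `[CH2:7]=[CH:1]C`, and C1 is its neighbour, the carbon that bears the methyl group. I commit to the bookkeeping now. C3-O8 breaks. C3-C7 forms. O8-C1 forms. C1-C7 drops to a single bond. The acetyl group ends up on C7 and the hydroxyl group on C1, and that gives `C[C:3](=O)[CH2:7][CH:1](C)[OH:8]`. The hydrogen stays on O8 throughout; I read that off the labelled reaction, `C[C:3](=O)[OH:8].C[CH:1]=[CH2:7]>>C[C:3](=O)[CH2:7][CH:1](C)[OH:8]`. Good. The step is settled as far as the drawing goes.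

Now the energy. All geometries, saddle point and minima, come from one optimisation level, and the other levels are single points on those geometries. I fix the convention before any number: what follows is electronic energy at B3LYP-D3(BJ)/def2-SVP in the gas phase wherever nothing else is named, with each barrier counted from the separated molecules. How high is the saddle point at the geometry's own level? The calculation finds a barrier of 51.9 kcal/mol in electronic energy above the separated molecules at B3LYP-D3(BJ)/def2-SVP in the gas phase. I keep that as my reference.

What does the next level give for this same saddle point? I find a barrier of 57.4 kcal/mol in electronic energy above the separated molecules at M06-2X/def2-TZVP//B3LYP-D3(BJ)/def2-SVP in the gas phase. Which way is the shift, and by how much? Here, set against B3LYP-D3(BJ)/def2-SVP, M06-2X/def2-TZVP//B3LYP-D3(BJ)/def2-SVP raises the barrier, counted from the separated molecules, by 5.5 kcal/mol, both in electronic energy in the gas phase. One level is left. It yields a barrier of 55.2 kcal/mol in electronic energy above the separated molecules at ωB97M-V/def2-TZVP//B3LYP-D3(BJ)/def2-SVP in the gas phase. And its shift against my reference? Again, set against B3LYP-D3(BJ)/def2-SVP, ωB97M-V/def2-TZVP//B3LYP-D3(BJ)/def2-SVP raises the barrier, counted from the separated molecules, by 3.3 kcal/mol, both in electronic energy in the gas phase.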